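Which bonds have to be made and broken, by their labels, in `C[CH:2]=[O:9].C[C:7](=O)[NH2:8]>>C[C@H:2]([O:9][C:7](C)=O)[NH2:8]`? Two have to form, N8-C2 and C7-O9, and one has to break, C7-N8. A further bond, C2-O9, drops to a single bond. What is called its class here: steps of two public data sets, computed anew, whose bonds form, break and change in order between the same elements and in the same pattern as this one's.

What are the two molecules? The first is acetaldehyde and the second is acetamide. Both are neutral as drawn, and the product is neutral as well: no atom in the reaction bears a formal charge.

What sits at the reacting atoms? C2 is the aldehyde carbon. It bears a methyl group and a hydrogen, and it is doubly bonded to O9, which has no other neighbour. C7 is the amide carbon. It bears a methyl group and an oxygen atom without a label, to which it is doubly bonded, and it is singly bonded to N8. N8 bears two hydrogens, and it has them on both sides of the reaction. Each of the two carbons has three neighbours as drawn.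

Which atoms take part in the change? C2, O9, C7 and N8 are the reacting atoms. N8 leaves C7 for C2, and O9 gains C7 as a new partner while it stays bonded to C2. At the saddle point these reacting atoms form a ring of four atoms.

What is new in the product? It is an ester of acetic acid, in which C7 bears O9 in place of N8. C2 now has four different neighbours, N8, O9, a methyl group and a hydrogen, and it is a stereocentre, drawn in one configuration.

Electronic energies in the gas phase, barriers from the separated molecules; both levels on geometries from B3LYP-D3(BJ)/def2-SVP. This step's barrier reads 36.0 kcal/mol at M06-2X/def2-TZVP and 35.7 kcal/mol at ωB97M-V/def2-TZVP, a move by -0.3 kcal/mol. In its class, 121 steps computed alike, the same change comes to -1.0 kcal/mol in the median and to between -2.4 kcal/mol and -0.1 kcal/mol in eight of ten: this step lies inside that span. For a next step of this class computed alike: add the class's median to the barrier at M06-2X/def2-TZVP and allow for 1.4 kcal/mol: in eight of ten or more of these steps the sum lay that near the barrier at ωB97M-V/def2-TZVP. For this step too the sum came within the allowance: 35.0 kcal/mol, 0.7 kcal/mol from its barrier at ωB97M-V/def2-TZVP; without the median added the miss is 0.3 kcal/mol; this step is one of the 121 steps counted.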